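Start with the drawing, and with what sits on the reacting atoms: `C[C:2]([CH3:6])=[C:9](C)[N-:7][N+:8]#[C:5]c1cccc(F)c1>>C[C:2](=[CH2:6])/[C:9](C)=[N:7]\[N:8]=[CH:5]\c1cccc(F)c1`. On the left, C6 is a methyl carbon and H6 is one of its three hydrogens. C6 is bonded to C2, which carries a second methyl group and is double-bonded to C9. C9 carries a third methyl group and N7, the atom with the formal minus charge. N7 is bonded to N8, the atom with the formal plus charge, and N8 is triple-bonded to C5. C5 carries a meta-fluorophenyl ring and no hydrogen.

The step drawn here, read from left to right, is a [1,6] shift of hydrogen from a methyl group, cis to the dipole on the far carbon of the vinyl group, to the nitrile carbon of an N-vinyl nitrile imine, giving an azine. This shift is one of two rival steps of this nitrile imine, and this calculation does not show it to beat the other, ring closure to a 4H-pyrazole.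

What has to change? H6-C6 breaks and H6-C5 forms. Between those two ends, C6-C2 rises to a double bond, C2-C9 drops to a single bond and C9-N7 rises to a double bond. N8-C5 is drawn triple on the left and double on the right. That leaves you with some open questions. How long are the two bonds to H6 at the saddle point? How far has each one come? Does H6 pick up charge on its way across?

Before we answer, a word on the terms: the bond orders are of Wiberg's kind, in the IAO basis and the charges are IAO charges, at B3LYP-D3(BJ)/def2-SVP. Take the lengths. The saddle point shows H6-C5 at 1.41 Å and H6-C6 at 1.32 Å at the transition state. And the progress? H6-C5 stands at 43% of its change in bond order, and H6-C6 stands at 45% of its change in bond order. Put the two side by side: H6-C6 and H6-C5 are about equally far along at the transition state, with a synchronicity of 0.98 at the transition state. Where does that place the structure between reactant and product? The transition state is central.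

What about the charge on the travelling atom? The calculation has H6 with a charge of 0.12 e at the reactant end of the path and H6 with a charge of 0.12 e at the transition state.

Now look along the chain. The optimised saddle point has a C6-C2 bond order of 1.27 and a C2-C9 bond order of 1.46. You also find a C9-N7 bond order of 1.29 and an N8-C5 bond order of 1.90. Does the path break into stages? Along the path the bonds change in one stage.

Only now do we turn to energy, and unless something else is named, barriers are counted from the minimum at the reactant end of the path and given in electronic energy, in the gas phase, at ωB97M-V/def2-TZVP//B3LYP-D3(BJ)/def2-SVP. How high is the climb? The calculation gives a barrier of 20.6 kcal/mol in electronic energy above the minimum at the reactant end of the path at ωB97M-V/def2-TZVP//B3LYP-D3(BJ)/def2-SVP in the gas phase. And where does the step end, once the azine stands? The azine end of the computed path comes with a -32.6 kcal/mol reaction energy in electronic energy between the minima at the two ends of the path at ωB97M-V/def2-TZVP//B3LYP-D3(BJ)/def2-SVP in the gas phase.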